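`O=[N+]([O-])[C:2]1=[CH:3][C@H:7](c2ccccc2)[S:4](=O)(=O)[CH2:6]1`

Study notes, for later me. The reactant is a five-membered ring. C2 carries the nitro group and is double-bonded to C3. C7 carries the phenyl group and is bonded to S4, which has two oxygens. C6 is a methylene that links S4 to C2.

The step as drawn: `O=[N+]([O-])[C:2]1=[CH:3][C@H:7](c2ccccc2)[S:4](=O)(=O)[CH2:6]1>>O=[N+]([O-])[C:2](/[CH:3]=[CH:7]\c1ccccc1)=[CH2:6].O=[S:4]=O`.

The step drawn here, read from left to right, is a cheletropic loss of sulfur dioxide from a 3-sulfolene to a diene.

C7-S4 and C6-S4 break, and S4 leaves with its two oxygens. C7-C3 rises to a double bond, C2-C6 rises to a double bond, and C3-C2 drops to a single bond.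

What would one guess from the drawing alone? The forecaster pictured both carbon-sulfur bonds breaking in one transition state. It reasoned that the ends of the forming diene must rotate outward as they rehybridize. The forecaster expected the nitro group to lower the barrier a little by stabilizing the conjugated product. The forecaster thought the phenyl group would weaken the bond to sulfur by stabilizing charge or radical character at its carbon. On balance it expected a barrier somewhat below that of the parent ring. The forecaster judged the reaction to be uphill in electronic energy, since two sigma bonds would be lost for one pi bond and a released small molecule. It expected conjugation with both groups to keep that cost in check.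

Now the energies. Unless something else is named, an energy here is an electronic energy at ωB97M-V/def2-TZVP on geometries from B3LYP-D3(BJ)/def2-SVP in the gas phase, and a barrier is counted from the reactant at its lowest located minimum. The calculation finds a barrier in electronic energy above the reactant at its lowest located minimum at ωB97M-V/def2-TZVP//B3LYP-D3(BJ)/def2-SVP in the gas phase that comes to 32.9 kcal/mol. The blind forecast of 30.0 kcal/mol for the barrier in electronic energy above the reactant at its lowest located minimum at ωB97M-V/def2-TZVP//B3LYP-D3(BJ)/def2-SVP in the gas phase lies 2.9 kcal/mol under the calculated value.

Next, the kinds of energy, one at a time. Zero-point energy comes in with a barrier in electronic energy with zero-point energy above the reactant at its lowest located minimum at ωB97M-V/def2-TZVP//B3LYP-D3(BJ)/def2-SVP in the gas phase that comes to 31.1 kcal/mol. The enthalpy of activation is the enthalpy difference between the saddle point and the reactant, so it carries the electronic energy, the zero-point energy, the thermal energy and the pressure-volume term at a given temperature. For this step the enthalpy entry is a barrier in enthalpy above the reactant at its lowest located minimum at ωB97M-V/def2-TZVP//B3LYP-D3(BJ)/def2-SVP in the gas phase that comes to 31.3 kcal/mol. Free energy with plain harmonic modes gives a barrier in free energy (harmonic, 1 atm) above the reactant at its lowest located minimum at ωB97M-V/def2-TZVP//B3LYP-D3(BJ)/def2-SVP in the gas phase that comes to 30.9 kcal/mol. Changing the standard state there gives a barrier in free energy (harmonic, 1 M) above the reactant at its lowest located minimum at ωB97M-V/def2-TZVP//B3LYP-D3(BJ)/def2-SVP in the gas phase that comes to 30.9 kcal/mol. The treatment of the low modes is the next switch, and it brings a barrier in free energy (low modes after Grimme, 1 atm) above the reactant at its lowest located minimum at ωB97M-V/def2-TZVP//B3LYP-D3(BJ)/def2-SVP in the gas phase that comes to 30.8 kcal/mol. The standard state is the final switch, with a barrier in free energy (low modes after Grimme, 1 M) above the reactant at its lowest located minimum at ωB97M-V/def2-TZVP//B3LYP-D3(BJ)/def2-SVP in the gas phase that comes to 30.8 kcal/mol. Going from electronic energy to free energy (low modes after Grimme, 1 M) at B3LYP-D3(BJ)/def2-SVP in the gas phase lowers the barrier, counted from the reactant at its lowest located minimum, by 2.1 kcal/mol.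

Where does the count start? So far every count began at the same place. The minimum at the reactant end of the path is a starting point of its own, and from there the step has a barrier in electronic energy above the minimum at the reactant end of the path at ωB97M-V/def2-TZVP//B3LYP-D3(BJ)/def2-SVP in the gas phase that comes to 32.3 kcal/mol.

Last, where the step leads. The path ends with a reaction energy in electronic energy between the minima at the two ends of the path at ωB97M-V/def2-TZVP//B3LYP-D3(BJ)/def2-SVP in the gas phase that comes to 11.4 kcal/mol. The same two minima also have a reaction energy in electronic energy between the minima at the two ends of the path at B3LYP-D3(BJ)/def2-SVP in the gas phase that comes to -0.7 kcal/mol. The two sides as separate molecules have a reaction energy in electronic energy between the separate, relaxed molecules of the two sides at ωB97M-V/def2-TZVP//B3LYP-D3(BJ)/def2-SVP in the gas phase that comes to 16.0 kcal/mol. The blind forecast of 12.0 kcal/mol for the reaction energy in electronic energy between the separate, relaxed molecules of the two sides at ωB97M-V/def2-TZVP//B3LYP-D3(BJ)/def2-SVP in the gas phase lies 4.0 kcal/mol under the calculated value.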